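`[CuH:1]<-1<-2(<-[P](C(C)C)(CC[P]1(C(C)C)C(C)C)C(C)C)<-[CH2:4]=[CH:3]2[C@H](OC(=O)C)C#N`

Next to the metal sit a hydride, H1, the phosphorus atoms of a chelate, and the alkene C3-C4, held side-on by copper. The step to examine is `[CuH:1]<-1<-2(<-[P](C(C)C)(CC[P]1(C(C)C)C(C)C)C(C)C)<-[CH2:4]=[CH:3]2[C@H](OC(=O)C)C#N>>[Cu:1]<-1([CH2:4][CH2:3][C@H](OC(=O)C)C#N)<-[P](CC[P]1(C(C)C)C(C)C)(C(C)C)C(C)C`. What happens here is the shift of a hydride from copper to the inner carbon of a bound alkene. In the starting complex Cu1 bears bis(diisopropylphosphino)ethane. Its ethane bridge joins the phosphorus atoms and completes a chelate ring through Cu1. C4 is the terminal methylene of the alkene, and C3 carries a stereocentre bearing an acetoxy group and a nitrile. This is a single step of the cycle, from a complex taken as formed. In the end structure Cu1 holds C4 as an alkyl, C3 carries the former H1, and the chelate stays on the metal. By the drawing, C3-H1 forms, and Cu1-H1 and Cu1-C3 break. The direction of addition was set by the drawing and not found by the calculation, and the direction with Cu1 on C3 is not told here. No other reactive group of the molecule was tried. All three points were computed with paired spins, as a singlet. Behind the energies and geometries stands OrbMol v2 (a neural network potential); the potential was trained to reproduce ωB97M-V/def2-TZVPD, and a small network, taught at that level on copper hydride insertions that leave copper on the inner carbon and on like steps at other metals, but on none that leave copper on the end carbon, corrected both geometries and energies. The drawing leaves several matters open, and they can be put as questions. How far has H1 travelled from Cu1 towards C3 in the transition state? Does Cu1 keep its hold on C3 by then, and does the alkene bond stretch as the hydride arrives? What does the climb cost, and where does the step finish? Take the moving hydrogen first. Cu1-H1 is 1.57 Å at the start and 1.61 Å at the saddle point, while at the transition state C3-H1 is 1.65 Å. Turn next to the carbons of the alkene. Cu1-C3 runs from 2.07 Å at the start to 2.08 Å in the transition state, and C3-C4 goes from 1.37 Å at the start to 1.42 Å in the transition state. Bond lengths at the end are left out, as too few were checked. Barriers count from the first minimum, in gas-phase electronic energy. The path crosses a saddle point 5.0 kcal/mol above the start. The barrier rests on one initial conformer. The second minimum sits 19.3 kcal/mol below the first. Electronic energies contain no zero-point energy, and a hydrogen moves in this step.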